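Student: When these two molecules trade two hydrogen atoms, how does the path run, and where on it does the top lie?

Start with what is drawn. One partner is `[H]/N=[CH:8]\[CH3:2]`. Its carbon C8 is doubly bonded to nitrogen, carries the hydrogen H8, and is joined to the methyl carbon C2, on which H2 sits. The other partner is `C[C:6](C)=[CH2:4]`. Its double bond joins C6, which bears two methyl groups, to C4, an unsubstituted methylene end. The products are `N=[C:8]=[CH2:2]` and `C[CH:6](C)[CH3:4]`. Reading one side against the other, C2-H2 breaks and C4-H2 forms, while C8-H8 breaks and C6-H8 forms. C2-C8 rises to a double bond, and C6-C4 drops to a single bond. The reacting atoms C2, H2, C4, C6, H8 and C8 form a ring of six atoms at the transition state.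

What would one make of this from the structures alone? The forecaster reasoned that the hydrogen donor must give up a strong bond at the imine carbon and build a cumulated product, so the barrier should be high. It reasoned that the product side should be the costly side, so the transition state was expected to be late. The forecaster judged the two hydrogens to be unequal. The methyl hydrogen was thought to be loosely bound and should land on the open methylene end. The imine hydrogen was expected to leave a strong bond and to reach the carbon flanked by two methyl groups. The forecaster concluded that the transfers would be spread out along the path, so that it would run in two stages through a single saddle point. Within the H8 pair, the old bond was expected to stretch before the new one tightens.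

Now walk the path. Two conventions are needed. On energies, barriers are counted from the complex of the two partners; unless something else is named they are given in electronic energy, in the gas phase, at B3LYP-D3(BJ)/def2-SVP. On bonds, by bond order is meant the Wiberg bond order in the IAO basis.

Look at the four bonds to hydrogen on the reactant side of the top: at 27% of the stretch of the path in which the bonds change the electronic energy at B3LYP-D3(BJ)/def2-SVP in the gas phase is 38.4 kcal/mol above the complex of the two partners, with C6-H8 at 1.63 Å (bond order 0.12), C4-H2 at 1.74 Å (0.11), C8-H8 at 1.10 Å (0.80), C2-H2 at 1.12 Å (0.84).

Next comes the top itself. The saddle point stands at a barrier in electronic energy above the complex of the two partners at B3LYP-D3(BJ)/def2-SVP in the gas phase that comes to 59.9 kcal/mol. A single-point energy on the same geometry yields a barrier in electronic energy above the complex of the two partners at ωB97M-V/def2-TZVP//B3LYP-D3(BJ)/def2-SVP in the gas phase that comes to 67.8 kcal/mol. As for the height, the blind forecast of 52.0 kcal/mol for the barrier in electronic energy above the complex of the two partners at B3LYP-D3(BJ)/def2-SVP in the gas phase came out 7.9 kcal/mol too low.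

Where does that top sit among the bond changes? The blind forecast that the transition state would be late does not hold: judged by how far the bond changes have come, the transition state is central.

Now cross over and look at the same four bonds on the product side: at 74% of the stretch of the path in which the bonds change the electronic energy at B3LYP-D3(BJ)/def2-SVP in the gas phase is 44.2 kcal/mol above the complex of the two partners, with C6-H8 at 1.12 Å (bond order 0.80), C4-H2 at 1.10 Å (0.86), C8-H8 at 1.65 Å (0.13), C2-H2 at 1.79 Å (0.10).

That leaves the question of sequence. For the two new bonds to the alkene carbons, along the path C4-H2 and C6-H8 change together. The blind forecast that the path would run in two stages does not hold: along the path the bonds change in one stage. On the pair of bonds that share H8, the forecast that C8-H8 would change before C6-H8 along the path stays open: the calculation does not settle it.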